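An ethyl group on one ring nitrogen and a chlorophenyl group on a ring carbon are what the left side of this reaction carries: `CC[n:2]1[n:1][c:9](-c2ccccc2Cl)[o:6][c:3]1=O>>CC[N-:2][N+:1]#[C:9]c1ccccc1Cl.O=[C:3]=[O:6]`. The step drawn here, read from left to right, is a loss of carbon dioxide from a 1,3,4-oxadiazol-2(3H)-one to a nitrile imine.

What does the reactant hold at its reacting atoms? The reactant is a single five-membered ring of two nitrogens, two carbons and one oxygen. Its ring runs N2, N1, C9, O6, C3 and back to N2. N2 bears the ethyl group through the methylene carbon. N1 carries no substituent and is drawn with a double bond to C9. C9 bears the phenyl ring, whose chlorine stands on the ring carbon next to the one bonded to C9. O6 bridges C9 and C3. C3 is a carbonyl carbon: its exocyclic oxygen is doubly bonded, and its two ring neighbours are N2 and O6.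

Which bonds break? Two do, both in the ring: C9-O6 and N2-C3. With these two bonds gone the ring is open, and the molecule parts into two fragments. C3 leaves with O6 and the carbonyl oxygen.

What is new in the products? C3-O6 rises to a double bond, and C3 now stands between two doubly bonded oxygens in carbon dioxide. C9-N1 rises to a triple bond, with C9 bonded to N1 and the phenyl ring alone. N1 now bears a formal positive charge and N2 a formal negative charge.

The two barriers told here count from the reactant at its lowest located minimum; in this class one molecule passes through the saddle point; all at B3LYP-D3(BJ)/def2-SVP, geometries and harmonic frequencies too, as an ideal gas at 298.15 K and 1 atm. To reach a free energy of activation the electronic barrier is corrected for zero-point energy, for thermal enthalpy and, through minus the temperature times its change, for entropy. In free energy the barrier of this step reads 46.9 kcal/mol, in electronic energy 51.2 kcal/mol: they differ by the correction, -4.3 kcal/mol. A lone molecule gives up neither its translation nor much of its rotation on the way up, so the entropy term stays small: -1.9 kcal/mol.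

Counted over 92 of the class's steps, the correction has a median of -5.0 kcal/mol; the middle four fifths reach from -5.7 kcal/mol to -4.2 kcal/mol; the step told here lies inside that range. Taking 5.0 kcal/mol off the electronic barrier of each of these steps gave the one in free energy to within 0.8 kcal/mol in at least four cases in five: the margin to keep. Tried on this step: 51.2 kcal/mol with 5.0 kcal/mol taken off comes to 46.2 kcal/mol; the calculation gives 46.9 kcal/mol: 0.7 kcal/mol off, inside the margin.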